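We begin at the reactant end of the path, with the two molecules as they are drawn on the board and the step itself written out in full: `CC(C)[N:2]=[N+:7]=[N-:6].FC(F)(F)C[C:9]#[CH:8]>>CC(C)[n:2]1[n:7][n:6][cH:8][c:9]1CC(F)(F)F`. The step drawn here, read from left to right, is a 1,3-dipolar cycloaddition of an azide to an alkyne.

Let us read the left-hand side atom by atom. In the azide, N2 carries the isopropyl group and is bonded to N7, the middle nitrogen, which bears the formal positive charge. N7 is bonded in turn to N6, the terminal nitrogen, which bears the formal negative charge. In the alkyne, C8 is the terminal carbon and holds the one hydrogen, while C9 carries the methylene group, and that methylene carries the trifluoromethyl group.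

The right-hand side holds a five-membered ring. The azide brings three nitrogens to it and the alkyne brings two carbons. Read around the ring, the atoms are N2, N7, N6, C8 and C9. Two bonds form: N2-C9 and N6-C8. The isopropyl group and the methylene group stand on neighbouring ring atoms, N2 and C9. C8 holds its hydrogen on both sides of the arrow.

We fix our terms now, ahead of any number. Unless something else is named, barriers are counted from the complex of the two partners and given in electronic energy, in the gas phase, at B3LYP-D3(BJ)/def2-SVP. Bond orders are Wiberg bond orders in the IAO basis. The path runs in one stage.

Our eyes stay on four atoms as we walk along the path: N2 and C9, N6 and C8. The point at 25% of the stretch of the path in which the bonds change has an electronic energy at B3LYP-D3(BJ)/def2-SVP in the gas phase of 18.1 kcal/mol above the complex of the two partners, with 2.24 Å for N2-C9 (bond order 0.22), 2.22 Å for N6-C8 (0.25).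

Where does the transition state lie? The transition state comes at 30% of the stretch of the path in which the bonds change.

And how far have the bond changes come there? Judged by how far the bond changes have come at the transition state, 22% on average (under 40% early, over 60% late), the transition state is early; the per cent of the stretch says where it lies on the way, which is another measure.

How high does that transition state stand? The calculation finds a barrier of 18.4 kcal/mol above the complex of the two partners, in electronic energy at B3LYP-D3(BJ)/def2-SVP in the gas phase. Beside it stands a barrier of 22.6 kcal/mol above the complex of the two partners, in electronic energy at ωB97M-V/def2-TZVP//B3LYP-D3(BJ)/def2-SVP in the gas phase.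

Now we go on beyond the transition state and return to N2 and C9, and to N6 and C8. The point at 52% of the stretch of the path in which the bonds change has an electronic energy at B3LYP-D3(BJ)/def2-SVP in the gas phase of 9.8 kcal/mol above the complex of the two partners, with 1.98 Å for N2-C9 (bond order 0.56), 1.87 Å for N6-C8 (0.67).

The path goes on beyond the point at 52% of that stretch: the energy there is still 81.4 kcal/mol above the minimum at the product end of the path. The calculation gives a -71.6 kcal/mol reaction energy between the minima at the two ends of the path, in electronic energy at B3LYP-D3(BJ)/def2-SVP in the gas phase.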